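The ring of atoms in which the bonds change is built from the two molecules on the left of this reaction: `C1CO[B:3]([CH2:5][CH:1]=[CH2:6])O1.COC[CH:8]=[O:7]>>COC[C@@H:8]([CH2:6][CH:1]=[CH2:5])[O:7][B:3]1OCCO1`. As drawn, from left to right, this step is an allylboration of an aldehyde. At the transition state that ring has six atoms, B3, C5, C1, C6, C8 and O7, in a chair shape. The boron compound `[CH2:6]=[CH:1][CH2:5][B:3]1OCCO1` is a cyclic boronic ester: B3 belongs to a five-membered ring with two oxygen atoms and two methylene carbons. Outside that ring, B3 carries an allyl group through its methylene carbon C5, and the carbon-carbon double bond of this group joins C1 to the terminal carbon C6. The partner `COC[CH:8]=[O:7]` is methoxyacetaldehyde, in which the aldehyde carbon C8 carries a methoxymethyl group and is double-bonded to O7. The right side holds a single molecule, the borate ester `[CH2:5]=[CH:1][CH2:6][C@H:8](COC)[O:7][B:3]1OCCO1`. C6-C8 forms, joining the terminal carbon of the allyl group to the aldehyde carbon. B3-O7 forms, joining boron to the aldehyde oxygen. C5-B3 breaks, which detaches the allyl group from boron at the end opposite to C6. C6-C1 drops to a single bond, C1-C5 rises to a double bond, and O7-C8 drops to a single bond. C8 is a stereocentre in the product, drawn as a single configuration. The class is one in which two molecules become one; both reaction energies are taken between the separate, relaxed molecules of the two sides, the reactant side's energy being taken off the product side's; the level is B3LYP-D3(BJ)/def2-SVP in the gas phase, for geometries and harmonic frequencies too; each species counts as an ideal gas at 1 atm, 298.15 K. This step's reaction energy: -46.6 kcal/mol in electronic energy, -28.9 kcal/mol in free energy; the correction is +17.7 kcal/mol. +14.2 kcal/mol is the entropy term by itself: two freely moving molecules have become one, which trades translation and rotation for vibration; zero-point energy and thermal enthalpy make up the other +3.5 kcal/mol of the correction. Across all classes, over 22,021 computed steps in which two molecules become one (none larger than 28 non-hydrogen atoms), the corrections have their median at +18.1 kcal/mol; +16.1 kcal/mol to +19.7 kcal/mol holds four in five; a step of an unknown class can go by this: add 18.1 kcal/mol to its electronic reaction energy, give or take 2.0 kcal/mol. That count is mostly of cycloadditions, though, and a whole class of any kind can lie outside its margin, often at about 15 kcal/mol. Counting this class alone, 98 steps give a median correction of +16.9 kcal/mol, four in five between +15.9 kcal/mol and +18.5 kcal/mol; this step lies inside that range. On a further step of the class the estimate of the reaction energy in free energy is its electronic reaction energy plus 16.9 kcal/mol, give or take 1.6 kcal/mol, that range's farthest reach from its median; such a margin covers the correction alone and says nothing of how accurate either reaction energy is. Here the rule by the count of molecules yields -28.5 kcal/mol and the calculation -28.9 kcal/mol: a gap of 0.4 kcal/mol, inside that rule's margin of 2.0 kcal/mol. With the class known, -46.6 kcal/mol plus 16.9 kcal/mol comes to -29.7 kcal/mol, which leaves 0.8 kcal/mol to the computed -28.9 kcal/mol, inside the class's margin of 1.6 kcal/mol; here the coarser rule comes nearer.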